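Notes to self, starting with the groups at the reacting atoms, reaction as drawn: `Fc1cccc([C:6]#[N+:1][O-:5])c1.C1[CH:7]=[CH:8]1>>Fc1cccc([C:6]2=[N:1][O:5][C@@H:8]3C[C@H:7]23)c1`.

The step drawn here, read from left to right, is a 1,3-dipolar cycloaddition of a nitrile oxide to an alkene.

On the left, the nitrile oxide carries a fluorophenyl ring on C6, with the fluorine meta to that attachment point. C6 is triple-bonded to N1, which has the formal plus charge, and O5 sits on N1 with the formal minus charge. The partner is cyclopropene: C7 and C8 are its two alkene carbons, each with one hydrogen and no substituent, and a methylene carbon bridges them in a three-membered ring.

On the right there is one neutral bicyclic molecule. Two bonds form, C6-C7 and O5-C8, and no bond breaks as drawn. The new five-membered ring runs C6, N1, O5, C8, C7. C6-N1 is a double bond in the product, and the formal charges on N1 and O5 are gone. C7-C8 drops to a single bond and is the edge shared with the three-membered ring. C7 and C8 are now stereocentres, each drawn with a defined configuration.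

A reaction energy is the difference between the separate, relaxed molecules of the two sides; the comparison is of electronic energies in the gas phase; the two levels differ in how the energy is computed, not in the structures: the geometries are those of B3LYP-D3(BJ)/def2-SVP.

This step's reaction energy is -69.8 kcal/mol at B3LYP-D3(BJ)/def2-SVP and -76.2 kcal/mol at ωB97M-V/def2-TZVP: a shift of -6.4 kcal/mol.

Over 1,539 counted steps of this class, the median shift is -7.2 kcal/mol and eight of ten fall between -9.6 kcal/mol and -5.8 kcal/mol; this step is among those counted and lies inside that span.

On a further step of the class, its reaction energy at B3LYP-D3(BJ)/def2-SVP less 7.2 kcal/mol stands for the one at ωB97M-V/def2-TZVP; 2.4 kcal/mol is the margin, that span's farthest reach from its median; it is the shift's spread that the margin measures: how near either level comes to the true value is another matter.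

For this step the rule yields -69.8 kcal/mol less 7.2 kcal/mol, that is -77.0 kcal/mol, against -76.2 kcal/mol at ωB97M-V/def2-TZVP; the two values lie 0.8 kcal/mol apart, inside the margin.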